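Two bonds have to break in `C[N:9]1[CH2:8][C@@:7](C)(C(F)(F)F)[C:2]1=O>>C[N:9]=[C:2]=O.C[C:7](C(F)(F)F)=[CH2:8]`: C7-C2 and C8-N9. No pair of atoms that stands apart in the reactant becomes bonded. C7-C8 rises to a double bond, and N9-C2 rises to a double bond. As drawn, from left to right, this step is a [2+2] cycloreversion of a beta-lactam to an alkene and an isocyanate.

The reactant is a four-membered ring. Within it, N9 carries a methyl group, C8 is a methylene carbon, C2 is the carbonyl carbon, and C7 bears a methyl group and a trifluoromethyl group. The two bonds that must break, C7-C2 and C8-N9, share no atom, and each of the four ring atoms loses one ring partner.

What, then, has to happen to these two bonds on the way to the transition state, and how long are they there? The optimised reactant has a C7-C2 distance of 1.56 Å at the reactant end of the path and a C8-N9 distance of 1.46 Å. The transition state of the calculation has 2.03 Å for C7-C2 and 2.13 Å for C8-N9 at the transition state.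

Distances alone leave open how much bonding remains, and here by bond order is meant the Wiberg bond order in the IAO basis, by charge the IAO charge, at B3LYP-D3(BJ)/def2-SVP. What is left of the two breaking bonds, and what has appeared in the two that end up double? The transition state shows a bond order of 0.34 for C7-C2 at the transition state and a bond order of 0.29 for C8-N9. The two remaining ring bonds stand at a bond order of 1.36 for C7-C8 and a bond order of 1.57 for N9-C2.

How far has each breaking bond travelled? C7-C2 has covered 61% of the way to its product bond order, and C8-N9 has covered 70% of the way to its product bond order. On average the two breaking bonds stand at 66% of their change in bond order. Where, then, does this point lie between the ring and the two fragments? This is a late transition state. Is there any intermediate stop on the way? The path runs in one stage.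

How does the charge shift at N9, the atom that ends up in the isocyanate, and at C7, the atom that ends up in the alkene? The calculation has N9 with a charge of -0.18 e at the reactant end of the path and N9 with a charge of -0.38 e at the transition state. For the other atom it has C7 with a charge of -0.06 e at the reactant end of the path and C7 with a charge of -0.14 e at the transition state.

That leaves the energy of the step, and here the level is B3LYP-D3(BJ)/def2-TZVP//B3LYP-D3(BJ)/def2-SVP in the gas phase, energies are told in electronic energy and a barrier is measured from the minimum at the reactant end of the path, save where something else is named. How high is the climb to this transition state? The calculation gives a barrier that comes to 54.2 kcal/mol above the minimum at the reactant end of the path, in electronic energy at B3LYP-D3(BJ)/def2-TZVP//B3LYP-D3(BJ)/def2-SVP in the gas phase. Where does the step end? The computed value for the far end of the path is a reaction energy of 6.5 kcal/mol between the minima at the two ends of the path, in electronic energy at B3LYP-D3(BJ)/def2-TZVP//B3LYP-D3(BJ)/def2-SVP in the gas phase. With the geometries unchanged, a better level, ωB97M-V/def2-TZVP, gives this step a barrier of 61.3 kcal/mol and a reaction energy of +13.4 kcal/mol.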